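We have bonds to make between `Cl[C:8]#[N+:7][O-:9]` and `COc1ccc(C[C:5]#[CH:1])cc1`: C8 and O9 on the one side each have to join one of the alkyne carbons, C5 or C1, on the other. Let us write down what sits on these atoms. C8 carries the chlorine and is joined to N7, and N7 is joined to O9. C5 carries the methylene link to the methoxy-substituted benzene ring, while C1 carries a hydrogen. Two bonds form on either route, and nothing breaks outright: C8-N7 and C5-C1 are drawn as triple bonds in the starting molecules, and both end up inside the new ring, where N7-O9 stands as well. Counting round the product, we find five ring atoms: C8, N7, O9, C1 and C5.

Now the board forks. If C8 joins C5, then O9 must join C1: C8-C5 and O9-C1 form, and we arrive at `COc1ccc(C[c:5]2[cH:1][o:9][n:7][c:8]2Cl)cc1`. We call this the substituted carbon at carbon path, the alkyne carbon with the substituent being bonded to carbon. If C8 joins C1, then O9 must join C5: C8-C1 and O9-C5 form, and we arrive at `COc1ccc(Cc2cc(Cl)no2)cc1`. That is the substituted carbon at oxygen path.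

Three questions go on the board. How far have the new bonds come at each transition state? How high is each barrier? And what, if anything, tells the two transition states apart?

We need a scale for how far a bond has come, so let us fix it now: the bond orders are of Wiberg's kind, in the IAO basis, at B3LYP-D3(BJ)/def2-SVP.

Take the pairing of C8 with C5. The reacting atoms form a ring of five atoms, and the optimised structure has C8-C5 at 2.30 Å and O9-C1 at 2.36 Å at the transition state of the substituted carbon at carbon path. At this point, the two forming bonds have made 17% of their change in bond order on average.

Now the pairing of C8 with C1. Here too the reacting atoms form a ring of five atoms, and we find C8-C1 at 2.28 Å and O9-C5 at 2.50 Å at the transition state of the substituted carbon at oxygen path. At this point, the two forming bonds have made 15% of their change in bond order on average.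

Next come the heights of these two saddle points. Barriers are counted from the separated molecules; unless something else is named they are given in electronic energy, in the gas phase, at ωB97M-V/def2-TZVP//B3LYP-D3(BJ)/def2-SVP. Setting the two paths side by side, the barrier in electronic energy above the separated molecules at ωB97M-V/def2-TZVP//B3LYP-D3(BJ)/def2-SVP in the gas phase on the substituted carbon at oxygen path, 9.8 kcal/mol, and that on the substituted carbon at carbon path, 10.1 kcal/mol, are about the same. For the gap between them, the barrier in electronic energy above the separated molecules at ωB97M-V/def2-TZVP//B3LYP-D3(BJ)/def2-SVP in the gas phase of the substituted carbon at carbon path and that of the substituted carbon at oxygen path lie 0.3 kcal/mol apart, which counts as about the same. As a verdict on the two paths, the substituted carbon at oxygen path and the substituted carbon at carbon path lie too close to name a winner.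

What about the transition states themselves? Where do they stand along the path? The transition state is early in both paths. Do the two new bonds keep pace with each other? The synchronicity at the transition state of the substituted carbon at oxygen path, 0.82, is smaller than that at the transition state of the substituted carbon at carbon path, 0.93. For the pairing of C8 with C5 we can name the bonds: at the transition state of the substituted carbon at carbon path, C8-C5 and O9-C1 are about equally far along.

Then we look across at the two product rings. The reaction energy in electronic energy between the separate, relaxed molecules of the two sides at ωB97M-V/def2-TZVP//B3LYP-D3(BJ)/def2-SVP in the gas phase on the substituted carbon at carbon path, -94.9 kcal/mol, is higher than that on the substituted carbon at oxygen path, -98.2 kcal/mol.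

One last pair of barriers goes on the board: the barrier in electronic energy above the separated molecules at B3LYP-D3(BJ)/def2-SVP in the gas phase on the substituted carbon at oxygen path, 5.3 kcal/mol, and that on the substituted carbon at carbon path, 5.0 kcal/mol, are about the same.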